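How far along its path does the saddle point of this step lie, and does the step go with its class?

Begin at the reactant end of the path, before any bond has started to change. The molecule there is `COC(OC)C1=C(C)OC(=O)C1=O`, and the step as drawn, with its reacting atoms labelled, is `COC(OC)[C:3]1=[C:10](C)[O:8][C:5](=[O:7])[C:2]1=[O:9]>>COC(OC)[C:3]([C:10](C)=[O:8])=[C:2]=[O:9].[C-:5]#[O+:7]`.

As drawn, from left to right, this step is a loss of carbon monoxide from a furan-2,3-dione to an alpha-oxoketene.

Look at the reactant as drawn. It holds a ring of five atoms, and walking round that ring gives C3, C10, O8, C5 and C2, with C2 joined back to C3. C3 and C10 are joined by a double bond. O8 is the ring oxygen, held by single bonds to C10 and to C5. C5 is a carbonyl carbon and carries O7 outside the ring. C2 is a carbonyl carbon as well and carries O9 in the same way. So the two carbonyl carbons are bonded directly to each other, and C5 stands between O8 and C2.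

Now the groups. C3 bears a dimethoxymethyl group, a carbon with one hydrogen and two methoxy groups on it. C10 bears a methyl group. C5, C2 and O8 bear nothing beyond the atoms already named. The two substituents therefore stand on the two carbons of the ring double bond. Neither sits on an atom of a breaking bond, while C3 is next to C2 and C10 is next to O8.

Which bonds have to change? Compare the two sides: C5 leaves the molecule with O7 and nothing else. That takes two bonds: O8-C5 breaks, and C5-C2 breaks. Nothing in this step joins two atoms that were apart. The other changes are changes of order between atoms already bonded. O8-C10 rises to a double bond, so C10, with its methyl group, ends as a carbonyl carbon. C3-C10 drops to a single bond. C2-C3 rises to a double bond, and with O9 on C2 this builds the ketene end of `COC(OC)[C:3](=[C:2]=[O:9])[C:10](C)=[O:8]`, an open chain in which C3 keeps the dimethoxymethyl group. C5-O7 rises to a triple bond, and the pair of atoms that leaves is `[C-]#[O+]`.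

A bond's progress is the share made of its change in Wiberg bond order from end to end of the path; the energies, electronic, in the gas phase, at B3LYP-D3(BJ)/def2-SVP, count from the minimum at the reactant end of the path. The step has a barrier of 29.7 kcal/mol and a reaction energy of +20.2 kcal/mol. At the saddle point O8-C5 measures 2.12 Å (bond order 0.22) and C5-C2 measures 2.16 Å (bond order 0.30). 72%: so far, on the mean, the two breaking bonds have come at the saddle point; over 307 steps of the class, computed alike, the median is 68%, and the middle eight tenths run from 66% to 74%: this step lies inside that span. Cut in two at their median reaction energy, +19.0 kcal/mol, these steps part so: the less uphill half has its saddle points at a median of 67%, the other half at 72%: in this class the bonds have come less far at the saddle points of the less uphill steps; this step is of the more uphill half. Three classes computed alike, in the order of their median reaction energies, each with that median and with the median of how far the bonds have come at its saddle points: a diimide reduction of an alkene, 231 steps: -71.4 kcal/mol, 21%; a propargyl Claisen-type [3,3]-sigmatropic rearrangement to an allene, 190 steps: -24.2 kcal/mol, 38%; this step's class, 307 steps: +19.0 kcal/mol, 68%. In 79 of every 100 steps of this step's class the bond that stands in O8-C5's place is further along at the saddle point than the one in C5-C2's, in 0 the other way round; in 21 the two are level or no call can be made; for this step no call can be made. A next step of this step's class has 6 points to allow for around the class's median: eight of ten or more of its steps keep within that; less far the less uphill that next step is.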